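`NC([N:8]=[O:4])[CH2:5][CH2:3][NH2:7]`

I start with the ring. Six atoms take part: H7, N7, C3, C5, N8 and O4. I trace it in `NC([N:8]=[O:4])[CH2:5][CH2:3][NH2:7]`. H7 sits on N7. N7 is bonded to C3, C3 to C5. C5 is bonded to the carbon that carries the amino group and the nitroso group, and that carbon stays outside the ring of reacting atoms. N8 and O4 are the nitroso pair. The ring closes through two contacts that are open in the drawing, C5 to N8 and O4 to H7.

Now the products. `NC1[N:8]([OH:4])[CH2:5]1` is a three-membered ring with a hydroxyl group on its nitrogen. `[NH:7]=[CH2:3]` is the small imine that leaves. I list the changes. C5-N8 forms. O4-H7 forms. C5-C3 breaks. N7-H7 breaks. C3-N7 rises to a double bond. N8-O4 drops to a single bond. Two bonds form, two bonds break.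

What do I want to know? Which goes ahead, the cut in the carbon chain or the move of the hydrogen? Where on the path does the transition state lie? How high is the barrier?

I fix my conventions. On bonding, charges are IAO charges and bond orders are Wiberg bond orders in the IAO basis. On energies, the level is B3LYP-D3(BJ)/def2-SVP in the gas phase and the energies are given in electronic energy, unless something else is named; a barrier is counted from the minimum at the reactant end of the path.

I walk from the reactant end. I look at the carbon chain and at the hydrogen on its nitrogen. In the calculation, at 24% of the stretch of the path in which the bonds change the electronic energy at B3LYP-D3(BJ)/def2-SVP in the gas phase is 39.2 kcal/mol above the minimum at the reactant end of the path, with C5-N8 at 2.16 Å (bond order 0.14), O4-H7 at 1.86 Å (0.05), C5-C3 at 2.06 Å (0.72), N7-H7 at 1.02 Å (0.86).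

I note those four bonds and move on. Next I watch the hydrogen between N7 and O4, and the gap between C5 and N8. I go on to the top of the profile, where at 67% of that stretch the energy is 57.2 kcal/mol, with C5-N8 at 1.89 Å (bond order 0.57), O4-H7 at 1.35 Å (0.30), C5-C3 at 2.47 Å (0.26), N7-H7 at 1.15 Å (0.59).

Is that the saddle point? Yes: the transition state comes at 67% of the stretch of the path in which the bonds change. On how the bond changes stand there, judged by how far the bond changes have come, the transition state is central.

Now I compare bonds at that point. I take the chain cut against the hydrogen's old bond. The computed bond orders say that at the transition state, N7-H7 is less advanced than C5-C3. I take the ring closure against the hydrogen's new bond, and at the transition state, C5-N8 is further along than O4-H7. The two bonds to H7 remain, and at the transition state, O4-H7 and N7-H7 are about equally far along.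

That is one point only. What of the sequence over the whole path? I ask where each bond passes its midpoint. For the chain, C5-C3 is half changed at 47% of the stretch of the path in which the bonds change. For the hydrogen leaving its nitrogen, N7-H7 is half changed at 70% of that stretch. The verdict of the calculation on this pair is that along the path C5-C3 changes before N7-H7. For the hydrogen's new partner, along the path O4-H7 lags behind C5-C3.

Does anything rest along the way? The path has a single stage.

Only the height is left. The path's own profile has a barrier of 57.2 kcal/mol in electronic energy above the minimum at the reactant end of the path at B3LYP-D3(BJ)/def2-SVP in the gas phase. A single-point energy on the same geometries yields a barrier of 64.2 kcal/mol in electronic energy above the minimum at the reactant end of the path at ωB97M-V/def2-TZVP//B3LYP-D3(BJ)/def2-SVP in the gas phase.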